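`C[C:8]1(C)[C:4](=O)[O:2][C@@H:3]1C(F)(F)F`

Notes to self, read the drawing first: C8 carries two methyl groups, C3 carries the trifluoromethyl group and one hydrogen, C4 is the carbonyl carbon, and O2 links C4 to C3. The whole step, with labels, is `C[C:8]1(C)[C:4](=O)[O:2][C@@H:3]1C(F)(F)F>>C[C:8](C)=[C:4]=O.FC(F)(F)[CH:3]=[O:2]`.

As drawn, from left to right, this step is a [2+2] cycloreversion of a beta-lactone to a ketene and a carbonyl compound.

C8-C3 breaks, O2-C4 breaks, C8-C4 rises to a double bond and C3-O2 rises to a double bond.

The forecaster reasoned that orbital symmetry would disfavour a fully synchronous path. It expected the transition state to be geometrically constrained as well. For the products, the forecaster judged that the ketene would be of no special stability. It expected the carbonyl of the electron-poor aldehyde to be unusually weak. The forecaster assumed that relief of the ring would roughly offset the cost of the new pi systems. It expected the electronic balance to be uphill.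

How high is the saddle point, and which number should carry the name barrier? Convention for everything below: unless something else is named, an energy here is an electronic energy at ωB97M-V/def2-TZVP on geometries from B3LYP-D3(BJ)/def2-SVP in the gas phase, and a barrier is counted from the reactant at its lowest located minimum.

The calculation starts from a barrier of 61.1 kcal/mol in electronic energy above the reactant at its lowest located minimum at ωB97M-V/def2-TZVP//B3LYP-D3(BJ)/def2-SVP in the gas phase. The blind forecast of 46.0 kcal/mol for the barrier in electronic energy above the reactant at its lowest located minimum at ωB97M-V/def2-TZVP//B3LYP-D3(BJ)/def2-SVP in the gas phase lies 15.1 kcal/mol under the calculated value.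

Now walk through the kinds of energy, starting from that bare electronic value. Zero-point energy is the vibrational energy a molecule keeps even in its lowest vibrational state. Next on the ladder comes a barrier of 57.9 kcal/mol in electronic energy with zero-point energy above the reactant at its lowest located minimum at ωB97M-V/def2-TZVP//B3LYP-D3(BJ)/def2-SVP in the gas phase. The following rung is a barrier of 58.4 kcal/mol in enthalpy above the reactant at its lowest located minimum at ωB97M-V/def2-TZVP//B3LYP-D3(BJ)/def2-SVP in the gas phase. After that comes a barrier of 57.2 kcal/mol in free energy (harmonic, 1 atm) above the reactant at its lowest located minimum at ωB97M-V/def2-TZVP//B3LYP-D3(BJ)/def2-SVP in the gas phase. Switching the standard state gives a barrier of 57.2 kcal/mol in free energy (harmonic, 1 M) above the reactant at its lowest located minimum at ωB97M-V/def2-TZVP//B3LYP-D3(BJ)/def2-SVP in the gas phase. The treatment of low modes is next, and it gives a barrier of 57.3 kcal/mol in free energy (low modes after Grimme, 1 atm) above the reactant at its lowest located minimum at ωB97M-V/def2-TZVP//B3LYP-D3(BJ)/def2-SVP in the gas phase. Last on this ladder is a barrier of 57.3 kcal/mol in free energy (low modes after Grimme, 1 M) above the reactant at its lowest located minimum at ωB97M-V/def2-TZVP//B3LYP-D3(BJ)/def2-SVP in the gas phase.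

Now hold the geometries fixed and change the method. Keeping the structures of the saddle point and of the minima on both sides as B3LYP-D3(BJ)/def2-SVP gave them, the barrier in electronic energy above the reactant at its lowest located minimum in the gas phase is 58.7 kcal/mol at B3LYP-D3(BJ)/def2-SVP, 54.8 kcal/mol at B3LYP-D3(BJ)/def2-TZVP, 63.6 kcal/mol at M06-2X/6-31G(d), 66.0 kcal/mol at ωB97X-D/def2-SVP and 61.1 kcal/mol at ωB97M-V/def2-TZVP. Taking the shifts one at a time, set against B3LYP-D3(BJ)/def2-SVP, B3LYP-D3(BJ)/def2-TZVP//B3LYP-D3(BJ)/def2-SVP lowers the barrier, counted from the reactant at its lowest located minimum, by 3.9 kcal/mol, both in electronic energy in the gas phase. Next, set against B3LYP-D3(BJ)/def2-SVP, M06-2X/6-31G(d)//B3LYP-D3(BJ)/def2-SVP raises the barrier, counted from the reactant at its lowest located minimum, by 4.9 kcal/mol, both in electronic energy in the gas phase. And for the remaining method, set against B3LYP-D3(BJ)/def2-SVP, ωB97X-D/def2-SVP//B3LYP-D3(BJ)/def2-SVP raises the barrier, counted from the reactant at its lowest located minimum, by 7.3 kcal/mol, both in electronic energy in the gas phase.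

One last variation on the barrier remains. Going from the gas phase to a conductor-like polarizable continuum model of acetonitrile at B3LYP-D3(BJ)/def2-SVP, in electronic energy, lowers the barrier, counted from the reactant at its lowest located minimum, by 1.2 kcal/mol, while going from the gas phase to the SMD (solvation model based on density) continuum model of acetonitrile at B3LYP-D3(BJ)/def2-SVP, in electronic energy, moves the barrier, counted from the reactant at its lowest located minimum, by 0.6 kcal/mol, which counts as about the same. Then, going from the gas phase to a conductor-like polarizable continuum model of toluene at B3LYP-D3(BJ)/def2-SVP, in electronic energy, moves the barrier, counted from the reactant at its lowest located minimum, by 0.6 kcal/mol, which counts as about the same, while going from the gas phase to the SMD (solvation model based on density) continuum model of toluene at B3LYP-D3(BJ)/def2-SVP, in electronic energy, moves the barrier, counted from the reactant at its lowest located minimum, by 0.2 kcal/mol, which counts as about the same.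

That leaves the question of where the step leads. The calculation arrives at a reaction energy of 37.0 kcal/mol in electronic energy between the minima at the two ends of the path at ωB97M-V/def2-TZVP//B3LYP-D3(BJ)/def2-SVP in the gas phase. A second entry is a reaction energy of 33.5 kcal/mol in electronic energy between the minima at the two ends of the path at B3LYP-D3(BJ)/def2-SVP in the gas phase. The third entry is a reaction energy of 42.2 kcal/mol in electronic energy between the separate, relaxed molecules of the two sides at ωB97M-V/def2-TZVP//B3LYP-D3(BJ)/def2-SVP in the gas phase. The blind forecast of 15.0 kcal/mol for the reaction energy in electronic energy between the separate, relaxed molecules of the two sides at ωB97M-V/def2-TZVP//B3LYP-D3(BJ)/def2-SVP in the gas phase lies 27.2 kcal/mol under the calculated value.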